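The forecaster could see the two drawn molecules, the list of bonds that change, the level of theory and the medium; no energy, length, bond order or charge of the calculation was in view. The drawn reaction is `[H]/N=[CH:8]\[CH3:4].N[NH:5]N>>[CH4:4].[H]/N=[CH:8]\[N:5](N)N`. In the naming used from here on, partner A is `N[NH:5]N`, which bears N5 and H5, and partner B is `[H]/N=[CH:8]\[CH3:4]`, which bears C4 and C8. In partner B the imine carbon C8 carries the methyl carbon C4 by a single bond. In partner A the middle nitrogen N5 carries H5 and two amino groups. The products are methane, `[CH4:4]`, and `[H]/N=[CH:8]\[N:5](N)N`, in which N5 sits on C8 where the methyl group had been. Two bonds form, C4-H5 and C8-N5, and two bonds break, N5-H5 and C4-C8. The four reacting atoms C4, C8, N5 and H5 make up a ring of four atoms at the transition state.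

From these structures alone the forecaster reasoned that the exchange would run through all four atoms at once. The forecaster judged both breaking bonds to be strong, and it thought that neither was polarised enough to open a route through separated charges. The methyl carbon was pictured as bound weakly to both of its neighbours in the ring for a moment. An exchange of this kind was expected to be costly, so the barrier should come out very high. The forecaster argued that the link between the two carbons would be the hardest to break, and it reasoned that this link should be stretched before the methyl carbon could accept the hydrogen. On the energy balance the forecaster thought that the strong bond in methane would replace the bond from nitrogen to hydrogen, so that the step should release little or nothing. The forecaster inferred from this near balance that the saddle point should lie midway along the path. It therefore guessed a stretched distance between the two carbons, and it guessed a long, still open contact between C8 and N5, with the hydrogen expected to bridge C4 and N5.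

The geometry comes before the energy. In the reactant the optimised structure has C4-C8 measuring 1.50 Å at the reactant end of the path, and the saddle point shows C4-C8 measuring 2.26 Å at the transition state. The forecast of 2.20 Å for C4-C8 was 0.06 Å too short, which counts as a hit. The incoming nitrogen is the next atom to locate, and the saddle point has C8-N5 measuring 1.57 Å, against C8-N5 measuring 1.39 Å at the product end of the path. For this contact, the blind forecast of 1.85 Å for C8-N5 at the transition state was 0.28 Å too long. The hydrogen is found with N5-H5 measuring 1.10 Å and C4-H5 measuring 1.75 Å.

How much of each bond is left or made is a matter of bond orders; bond orders are Wiberg bond orders in the IAO basis and charges are IAO charges, at B3LYP-D3(BJ)/def2-SVP. On the side of the heavy atoms, C8-N5 has covered 68% of the way to its product bond order at the transition state, and C4-C8 has covered 67% of the way to its product bond order. On the side of the hydrogen, N5-H5 has covered 30% of the way to its product bond order, and C4-H5 has covered 19% of the way to its product bond order. Over the whole ring, the four forming and breaking bonds have made 46% of their change in bond order on average. As to the place of the saddle point on the path, the blind forecast that the transition state would be central holds: this is a central transition state.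

The sequence of events is also available: along the path C8-N5 changes before N5-H5, while along the path N5-H5 and C4-H5 change together. Charge moves between the molecules as well, and partner A has given up 0.45 e of charge at the transition state. The methyl carbon bears -0.42 e on C4 at the reactant end of the path and -0.74 e on C4 at the transition state.

The energies remain. As a convention, what follows is electronic energy at M06-2X/def2-TZVP on geometries from B3LYP-D3(BJ)/def2-SVP in the gas phase wherever nothing else is named, with each barrier counted from the complex of the two partners. A split of the barrier into the cost of bending each molecule and the interaction between them is at hand: the 11.0 kcal/mol of electronic energy to distort partner A, the 82.0 kcal/mol of electronic energy to distort partner B and the electronic interaction energy of -26.2 kcal/mol between them add up to the barrier of 66.8 kcal/mol in electronic energy above the separated molecules at B3LYP-D3(BJ)/def2-SVP in the gas phase. Between the ends of the path the calculation finds a reaction energy of -8.9 kcal/mol in electronic energy between the minima at the two ends of the path at M06-2X/def2-TZVP//B3LYP-D3(BJ)/def2-SVP in the gas phase. At this level and between these minima, the step releases more energy than the forecaster's guess of little or nothing. The height of the saddle point is a barrier in electronic energy above the complex of the two partners at M06-2X/def2-TZVP//B3LYP-D3(BJ)/def2-SVP in the gas phase that comes to 77.8 kcal/mol. The blind forecast of 72.0 kcal/mol for the barrier in electronic energy above the complex of the two partners at M06-2X/def2-TZVP//B3LYP-D3(BJ)/def2-SVP in the gas phase was 5.8 kcal/mol too low.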